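Picture the forecaster's first thought on seeing `C/[CH:2]=[CH:3]/C.Clc1ccc([C:8](=[O:5])[O:6][OH:1])cc1>>C[C@@H:2]1[C@@H:3](C)[O:1]1.Clc1ccc([C:8]([OH:5])=[O:6])cc1`: O1 should pass to C2 and C3 at once. The step drawn here, read from left to right, is an epoxidation of an alkene by a peracid (the Prilezhaev reaction). Partner A is `C/[CH:2]=[CH:3]/C`, which bears C2 and C3, and partner B is `[O:5]=[C:8]([O:6][OH:1])c1ccc(Cl)cc1`, which bears O1, O5, O6, C8 and H1.

Read the drawing with me, and you will see what sits where. C2 and C3 share the double bond, and each bears a methyl group. O1 carries H1 and is joined to O6; O6 is joined to C8, and C8 also bears O5 and the ring with its chlorine. Which bonds must change? C2-O1, C3-O1 and H1-O5 form, while O1-H1 and O1-O6 break.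

What would you say about the barrier from this alone? The forecaster reasoned that the two methyl groups should make the double bond a decent nucleophile. It reasoned that the chlorine should make O1 slightly more electrophilic and should lower the barrier a little. The forecaster inferred a figure for the enthalpy barrier above the complex from those two points.

And the geometry? The forecaster pictured the forming carbon-oxygen bonds as still long. It expected the peroxide bond to have only begun to stretch. The forecaster guessed one length for C2-O1 and one for O1-O6. It expected the whole geometry to look closer to the two partners than to the products, and it concluded that the transition state would be early.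

Now you can open the calculation. By bond order is meant the Wiberg bond order in the IAO basis, by charge the IAO charge, at B3LYP-D3(BJ)/def2-SVP. The saddle point has a single imaginary frequency of 420i cm-1. Start at C2. The path ends with a C2-O1 distance of 1.44 Å at the product end of the path, and the optimised saddle point has a C2-O1 distance of 2.09 Å at the transition state. The forecast of 2.02 Å for C2-O1 came out 0.07 Å too short, which counts as a hit.

Where does the peroxide link stand? The path opens with an O1-O6 distance of 1.42 Å at the reactant end of the path, and the saddle point has an O1-O6 distance of 1.81 Å at the transition state. The forecast of 1.85 Å for O1-O6 came out 0.04 Å too long, which counts as a hit.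

What about C3? C3-O1 at the transition state, 2.13 Å, is longer than C2-O1, 2.09 Å, and the bond order of C2-O1 at the transition state, 0.28, and that of C3-O1, 0.27, are about the same. Compare the two bonds at O1 that must break: the bond order of O1-H1 at the transition state, 0.72, is larger than that of O1-O6, 0.53.

How far has each bond come? C2-O1 stands at 30% of its change in bond order at the transition state, C3-O1 stands at 29% of its change in bond order, and O1-O6 stands at 45% of its change in bond order. Turn to the hydrogen: H1-O5 stands at 14% of its change in bond order, and O1-H1 stands at 8% of its change in bond order. Across the whole set, the several forming and breaking bonds have made 25% of their change in bond order on average. So what look does that give the transition state? The blind forecast that the transition state would be early holds: this is an early transition state. Along the path the bonds change in one stage, with a synchronicity of 0.72 at the transition state.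

Look also at the motion through the saddle point. Of the stretching of the several forming and breaking bonds in the imaginary mode, O1-O6 makes up 32%. Of the stretching of the several forming and breaking bonds in the imaginary mode, O1-H1 makes up 0%.

Energies come last, and you need their convention now: unless something else is named, barriers are counted from the complex of the two partners and given in enthalpy, in the gas phase, at ωB97M-V/def2-TZVP//B3LYP-D3(BJ)/def2-SVP. Which orbitals face each other across the two partners? The gap from the HOMO of partner A to the LUMO of partner B at B3LYP-D3(BJ)/def2-SVP, 4.5 eV, is smaller than the gap from the HOMO of partner B to the LUMO of partner A at B3LYP-D3(BJ)/def2-SVP, 8.0 eV. What does each partner pay to reach its transition-state shape? The electronic distortion energy of partner A at B3LYP-D3(BJ)/def2-SVP in the gas phase, 1.2 kcal/mol, is smaller than that of partner B, 25.3 kcal/mol. The 1.2 kcal/mol of electronic energy to distort partner A, the 25.3 kcal/mol of electronic energy to distort partner B and the electronic interaction energy of -17.4 kcal/mol between them add up to the barrier of 9.1 kcal/mol in electronic energy above the separated molecules at B3LYP-D3(BJ)/def2-SVP in the gas phase.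

Between the two ends of the path lies a reaction energy that comes to -56.9 kcal/mol in enthalpy between the minima at the two ends of the path at ωB97M-V/def2-TZVP//B3LYP-D3(BJ)/def2-SVP in the gas phase. And the climb from the complex? The calculation arrives at a barrier that comes to 22.9 kcal/mol in enthalpy above the complex of the two partners at ωB97M-V/def2-TZVP//B3LYP-D3(BJ)/def2-SVP in the gas phase. The blind forecast of 14.0 kcal/mol for the barrier in enthalpy above the complex of the two partners at ωB97M-V/def2-TZVP//B3LYP-D3(BJ)/def2-SVP in the gas phase came out 8.9 kcal/mol too low.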